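`CCC(=O)[C:4](/[CH:9]=[N:6]/C)=[CH:3]/[O:1][C:5](C)=O`

Question: what is the barrier of the step below, and which numbers can be quoted for one and the same saddle point?

The answer begins with the structures. In the reactant, C4 carries three groups: a propanoyl group, the carbon C3 and the carbon C9. C3 is joined by a double bond to C4 and bears the oxygen O1, and O1 holds the acetyl carbon C5. C9 is joined by a double bond to the nitrogen N6, which bears a methyl group. The chain O1, C3, C4, C9, N6 thus links the oxygen that holds the acetyl group to the nitrogen at the other end. The step is drawn as `CCC(=O)[C:4](/[CH:9]=[N:6]/C)=[CH:3]/[O:1][C:5](C)=O>>CCC(=O)/[C:4](=[CH:9]/[N:6](C)[C:5](C)=O)[CH:3]=[O:1]`.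

As drawn, from left to right, this step is a 1,5-shift of an acyl group from oxygen to nitrogen.

Reading the two sides against each other, the new bond N6-C5 forms and O1-C5 breaks. Along the chain, C3-O1 rises to a double bond, C4-C3 drops to a single bond, C9-C4 rises to a double bond and N6-C9 drops to a single bond. The propanoyl group stays on C4 on both sides, and the methyl group stays on N6.

Three questions are now open. How high does the saddle point lie? From which starting point is that height counted? How far does the number move with the level of theory and with the medium?

A number needs a convention, and here the level is ωB97M-V/def2-TZVP//B3LYP-D3(BJ)/def2-SVP in the gas phase and the energies are given in electronic energy, unless something else is named; a barrier is counted from the reactant at its lowest located minimum. For this saddle point, the calculation finds a barrier of 10.4 kcal/mol in electronic energy above the reactant at its lowest located minimum at ωB97M-V/def2-TZVP//B3LYP-D3(BJ)/def2-SVP in the gas phase.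

The starting point comes next. A second one exists, namely the minimum at the reactant end of the path. The same saddle point then has a barrier of 7.1 kcal/mol in electronic energy above the minimum at the reactant end of the path at ωB97M-V/def2-TZVP//B3LYP-D3(BJ)/def2-SVP in the gas phase.

Now the level of theory, with the structures left untouched. Keeping the structures of the saddle point and of the minima on both sides as B3LYP-D3(BJ)/def2-SVP gave them, the barrier in electronic energy above the reactant at its lowest located minimum in the gas phase is 8.8 kcal/mol at B3LYP-D3(BJ)/def2-SVP, 12.4 kcal/mol at B3LYP/6-31G(d), 9.1 kcal/mol at B3LYP-D3(BJ)/6-31G(d), 10.2 kcal/mol at ωB97X-D/def2-TZVP and 10.4 kcal/mol at ωB97M-V/def2-TZVP.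

Each of these can also be read as a shift from the level that produced the geometries. With the dispersion term absent and a small basis set, going from B3LYP-D3(BJ)/def2-SVP to B3LYP/6-31G(d)//B3LYP-D3(BJ)/def2-SVP, in electronic energy in the gas phase, raises the barrier, counted from the reactant at its lowest located minimum, by 3.6 kcal/mol. With the dispersion term kept, going from B3LYP-D3(BJ)/def2-SVP to B3LYP-D3(BJ)/6-31G(d)//B3LYP-D3(BJ)/def2-SVP, in electronic energy in the gas phase, moves the barrier, counted from the reactant at its lowest located minimum, by 0.3 kcal/mol, which counts as about the same. For the range-separated functional, going from B3LYP-D3(BJ)/def2-SVP to ωB97X-D/def2-TZVP//B3LYP-D3(BJ)/def2-SVP, in electronic energy in the gas phase, raises the barrier, counted from the reactant at its lowest located minimum, by 1.4 kcal/mol.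

The medium comes last, in two continuum models for each of two solvents. In the first solvent, going from the gas phase to a conductor-like polarizable continuum model of toluene at B3LYP-D3(BJ)/def2-SVP, in electronic energy, lowers the barrier, counted from the reactant at its lowest located minimum, by 1.2 kcal/mol, and going from the gas phase to the SMD (solvation model based on density) continuum model of toluene at B3LYP-D3(BJ)/def2-SVP, in electronic energy, lowers the barrier, counted from the reactant at its lowest located minimum, by 1.7 kcal/mol. In the second solvent, going from the gas phase to a conductor-like polarizable continuum model of acetonitrile at B3LYP-D3(BJ)/def2-SVP, in electronic energy, lowers the barrier, counted from the reactant at its lowest located minimum, by 2.1 kcal/mol, and going from the gas phase to the SMD (solvation model based on density) continuum model of acetonitrile at B3LYP-D3(BJ)/def2-SVP, in electronic energy, lowers the barrier, counted from the reactant at its lowest located minimum, by 2.6 kcal/mol.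

Where does the step lead? It has a -5.5 kcal/mol reaction energy in electronic energy between the minima at the two ends of the path at ωB97M-V/def2-TZVP//B3LYP-D3(BJ)/def2-SVP in the gas phase. The same pair of minima shows a -7.6 kcal/mol reaction energy in electronic energy between the minima at the two ends of the path at B3LYP-D3(BJ)/def2-SVP in the gas phase.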